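Start from the drawing: `FC(F)[C:8]#[N+:1][S-:7].C[C:9](C)=[CH:2]C=O>>C[C:9]1(C)[C:8](C(F)F)=[N:1][S:7][C@H:2]1C=O`. On the aldehyde, `C[C:9](C)=[CH:2]C=O`, C9 carries two methyl groups, and C2 carries one hydrogen and the aldehyde group. On the sulfur-bearing molecule, `FC(F)[C:8]#[N+:1][S-:7]`, C8 carries a difluoromethyl group, and the chain runs on from C8 through N1 to S7. Reading the atoms across, two bonds form, C8-C9 and S7-C2, while C9-C2 drops to a single bond and C8-N1 drops from a triple to a double bond. The product, `CC1(C)C(C(F)F)=NS[C@H]1C=O`, holds a five-membered ring.

The second member differs in one group. Its sulfur-bearing molecule is `[CH:8]#[N+:1][S-:7]`, with a hydrogen on C8 where the difluoromethyl group stood, and the aldehyde stays as it was. Its product is `C[C:9]1(C)[CH:8]=[N:1][S:7][C@@H:2]1C=O`. The change sits right on a reacting atom: C8 is one end of a new bond, and C9, with its two methyl groups, is the other end.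

That leaves three plain questions for anyone planning this chemistry. What does the swap on C8 do to the barrier? How do the two new bonds stand at the transition state, given that S7 lies two bonds away from C8? And where does each reaction end up?

For the energies, what follows is electronic energy at ωB97M-V/def2-TZVP on geometries from B3LYP-D3(BJ)/def2-SVP in the gas phase wherever nothing else is named, with each barrier counted from the separated molecules. Going through the pair in the calculation, from the hydrogen member to the difluoromethyl member the barrier in electronic energy above the separated molecules at ωB97M-V/def2-TZVP//B3LYP-D3(BJ)/def2-SVP in the gas phase goes down by 1.5 kcal/mol, from 9.2 kcal/mol to 7.7 kcal/mol.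

Now the transition states. The group sits on C8, and the bond to look at next is C8-C9. C8-C9 at the transition state of the difluoromethyl member, 2.21 Å, is longer than that bond at the transition state of the hydrogen member, 2.17 Å. The other new bond is S7-C2, at the far end of the sulfur-bearing molecule. S7-C2 at the transition state of the difluoromethyl member, 2.82 Å, is shorter than that bond at the transition state of the hydrogen member, 2.89 Å.

Those are distances, and bond orders are the other way to judge progress: by bond order is meant the Wiberg bond order in the IAO basis, at B3LYP-D3(BJ)/def2-SVP. On overall progress, the transition state is early in both members, and the two members are about the same in the mean share of their change in bond order that the two forming bonds have made and the synchronicity, all at the transition state.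

Now the end of the step, with the product in hand. The reaction energy in electronic energy between the separate, relaxed molecules of the two sides at ωB97M-V/def2-TZVP//B3LYP-D3(BJ)/def2-SVP in the gas phase for the hydrogen member, -49.1 kcal/mol, is higher than that for the difluoromethyl member, -56.6 kcal/mol.

Repeating the barrier with the method used for the geometries, the barrier in electronic energy above the separated molecules at B3LYP-D3(BJ)/def2-SVP in the gas phase for the difluoromethyl member, 2.2 kcal/mol, is lower than that for the hydrogen member, 4.2 kcal/mol.

Which of the two distances at the transition state goes with the barrier in this pair?

In this pair the lower barrier in electronic energy above the separated molecules at ωB97M-V/def2-TZVP//B3LYP-D3(BJ)/def2-SVP in the gas phase goes with the shorter S7-C2 distance at the transition state.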